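The forecaster saw only the drawn structures, the bonds that change, the level, the medium and the question asked; it saw no number of the calculation. The reaction before it was `CN(C)C(=O)[C@H]1C[C@@H:9]2[C:5](=O)[O:8][C@H:1]1[CH:6]=[CH:3]2>>O=[C:5]=[O:8].CN(C)C(=O)[C@H]1C[CH:9]=[CH:3][CH:6]=[CH:1]1`. The step drawn here, read from left to right, is a retro-Diels-Alder loss of carbon dioxide from the bicyclic adduct of a 2-pyrone and an alkene. In the reactant a six-membered carbocycle holds the C3-C6 double bond. A two-atom bridge of C5 and O8 joins C9 to C1, with C5 bearing the carbonyl oxygen, and the dimethylamide group stands on the ring carbon bonded to C1. The bonds drawn as breaking are C9-C5 and C1-O8. C9-C3 and C6-C1 each rise to a double bond, O8-C5 rises to a double bond, and C3-C6 drops to a single bond. The bridge leaves as carbon dioxide, and the six-membered ring remains with two double bonds.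

The forecaster reasoned that O8 could carry negative charge as it detached from C1. The forecaster reasoned that the carbonyl carbon C5 could readily become the linear carbon of carbon dioxide. It therefore expected C1-O8 to be stretched further than C9-C5 at the transition state. The forecaster pictured both bonds elongated with neither fragment yet free. The forecaster expected the dimethylamide group to leave the barrier almost unchanged because it stands outside the reacting bonds. The forecaster reasoned that the stability of the leaving carbon dioxide and the conjugation of the product diene should ease the barrier. It expected the leaving fragment to be partly formed already in the reactant. The reaction was expected to be exothermic on the electronic surface, so a central transition state should result. The forecaster concluded with a value for the barrier, one length for each breaking bond and a central transition state.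

The calculation locates a saddle point with a single imaginary frequency of 502i cm-1. Within that motion, C9-C5 makes up 63% of the stretching of the two breaking bonds in the imaginary mode, and C1-O8 makes up 37% of the stretching of the two breaking bonds in the imaginary mode. The optimised structures have C9-C5 measuring 1.53 Å at the reactant end of the path and then C9-C5 measuring 1.77 Å at the transition state. The forecast of 2.15 Å for C9-C5 is 0.38 Å longer than the calculated value. The other breaking bond appears as C1-O8 measuring 1.45 Å at the reactant end of the path and then C1-O8 measuring 2.19 Å at the transition state. The forecast of 2.25 Å for C1-O8 is 0.06 Å longer than the calculated value and counts as a hit.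

The electronic structure of the saddle point comes next. The charges are IAO charges and the bond orders are of Wiberg's kind, in the IAO basis, at B3LYP-D3(BJ)/def2-SVP. The two breaking bonds stand as C9-C5 with a bond order of 0.60 at the transition state and C1-O8 with a bond order of 0.26. Among the remaining bonds the same structure has C9-C3 with a bond order of 1.26, C6-C1 with a bond order of 1.44 and O8-C5 with a bond order of 1.50. Beside them stands C3-C6 with a bond order of 1.45. C9-C5 has made 36% of its change in bond order, and C1-O8 has made 71% of its change in bond order. The two breaking bonds have made 53% of their change in bond order on average. The blind forecast that the transition state would be central holds: the transition state is central.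

The energies remain. Unless something else is named, an energy here is an electronic energy at PBE0-D3(BJ)/def2-SVP on geometries from B3LYP-D3(BJ)/def2-SVP in the gas phase, and a barrier is counted from the minimum at the reactant end of the path. Across the whole step the calculation has a reaction energy of -0.9 kcal/mol in electronic energy between the minima at the two ends of the path at PBE0-D3(BJ)/def2-SVP//B3LYP-D3(BJ)/def2-SVP in the gas phase. Two further calculations change the medium. Going from the gas phase to a conductor-like polarizable continuum model of toluene at B3LYP-D3(BJ)/def2-SVP, in electronic energy, lowers the barrier, counted from the reactant at its lowest located minimum, by 1.2 kcal/mol. Going from the gas phase to a conductor-like polarizable continuum model of acetonitrile at B3LYP-D3(BJ)/def2-SVP, in electronic energy, lowers the barrier, counted from the reactant at its lowest located minimum, by 2.2 kcal/mol. On the geometries optimised at B3LYP-D3(BJ)/def2-SVP, the saddle point's and those of the minima on both sides, the barrier in electronic energy above the minimum at the reactant end of the path in the gas phase comes to 31.6 kcal/mol at B3LYP-D3(BJ)/def2-SVP, 30.8 kcal/mol at B3LYP-D3(BJ)/6-31G(d), 38.8 kcal/mol at ωB97M-V/def2-TZVP, 35.8 kcal/mol at ωB97X-D/6-311+G(d,p) and 36.9 kcal/mol at PBE0-D3(BJ)/def2-SVP. The blind forecast of 30.0 kcal/mol for the barrier in electronic energy above the minimum at the reactant end of the path at PBE0-D3(BJ)/def2-SVP//B3LYP-D3(BJ)/def2-SVP in the gas phase lies 6.9 kcal/mol under the calculated value.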